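Which bonds change in the step `C[CH:9](N)[NH:7][CH:6]=O>>[H]/[N:7]=[C:9](/C)N.O=[CH2:6]`, and how far does its barrier differ between two kinds of calculation, set beside the steps of its class? C6-H9 has to be made, and C9-H9 and N7-C6 have to be broken. Its class: steps of two public data sets, computed anew, in which bonds between the same elements form, break and change their order in the same pattern.

The reactant is one neutral molecule with no ring as drawn: a formamide whose nitrogen, N7, carries an aminoethyl group. N7 is bonded to three atoms: its own hydrogen, the formyl carbon C6 and the carbon C9. C6 bears one hydrogen and a double bond to oxygen. C9 bears four different groups: the methyl group, the amino group, the hydrogen H9 and N7. No configuration is drawn at C9.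

Three of the bonds at these atoms are involved in the exchange of partners. H9 passes from C9 to C6, so C9-H9 breaks and C6-H9 forms. N7-C6 breaks in the same step, and this cuts the formyl unit away from the nitrogen. C9-N7 rises to a double bond. At the saddle point the reacting atoms C9, N7, C6 and H9 form a ring of four atoms. The methyl group, the amino group, the hydrogen on N7 and the carbon-oxygen double bond stay as drawn on both sides of the arrow.

Two molecules result. One is formaldehyde, `[CH2:6]=O`, in which C6 now bears two hydrogens. The other is acetamidine, `[H]/[N:7]=[C:9](/C)N`, whose new feature is the double bond between C9 and N7, with the methyl and amino groups on C9.

Both barriers are electronic energies in the gas phase, counted from the minimum at the reactant end of the path, on geometries from B3LYP-D3(BJ)/def2-SVP. This step's barrier is 65.1 kcal/mol at B3LYP/def2-SVP and 64.3 kcal/mol at B3LYP-D3(BJ)/def2-SVP: it moves by -0.8 kcal/mol. The 86 steps of its class computed alike show -0.3 kcal/mol in the median for that change, eight of ten between -0.7 kcal/mol and +0.2 kcal/mol: this step lies under the lower end of that span. A small median move, -0.3 kcal/mol: what counts on a next step of this class computed alike is the allowance, 0.5 kcal/mol around the barrier at B3LYP/def2-SVP with the median added: it held in eight of ten or more of these steps. For this step too the sum came within the allowance: 64.8 kcal/mol, 0.5 kcal/mol from its barrier at B3LYP-D3(BJ)/def2-SVP; that allowance is the span's longer side: a step can lie beyond the nearer end of the span and within the allowance; without the median added the miss is 0.8 kcal/mol; this step is itself among the 86 steps counted.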